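`FC(F)(F)/[CH:4]=[CH:6]/[CH:9]=[CH2:7].C1CC1[CH:8]=[O:5]`

Bonds to make: C4-C8 forms, joining the diene carbon that carries the trifluoromethyl group to the aldehyde carbon. C7-O5 forms too, joining the methylene end of the diene to the carbonyl oxygen. Nothing breaks outright; the remaining changes are shifts in bond order. C8-O5 drops to a single bond. C4-C6 drops to a single bond. C9-C7 drops to a single bond. C6-C9 rises to a double bond.

Now the two molecules, atom by atom. The diene is `C=C/C=C/C(F)(F)F`, with labels `FC(F)(F)/[CH:4]=[CH:6]/[CH:9]=[CH2:7]`: an open chain of four carbons running C4, C6, C9, C7, with a double bond at each end. C4 carries one hydrogen and the trifluoromethyl group. C6 and C9 carry one hydrogen each, and C7 is a bare methylene end with two hydrogens. The aldehyde is `O=CC1CC1`, with labels `C1CC1[CH:8]=[O:5]`. Its carbon C8 carries one hydrogen, the oxygen O5 and a cyclopropyl group, a three-membered carbon ring attached directly to C8. Each reacting carbon that is about to meet its partner's carbon therefore bears a substituent, while the other new connection, between C7 and O5, joins two atoms with none.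

The path taken here is the endo one, and at its transition state the reacting atoms form a ring of six.

The product is `FC(F)(F)[C@@H]1C=CCO[C@@H]1C1CC1`, with labels `FC(F)(F)[C@@H:4]1[CH:6]=[CH:9][CH2:7][O:5][C@@H:8]1C1CC1`: a six-membered dihydropyran ring with a single oxygen, running C4, C6, C9, C7, O5, C8 and back to C4. C6 and C9 hold the ring's one remaining double bond. C7 is the ring methylene beside O5. The trifluoromethyl group stays on C4 and the intact cyclopropyl group stays on C8, so the two groups end up on neighbouring ring carbons, and both of these carbons are drawn as stereocentres.

33 reactions that we have computed ourselves make up a card of this reaction's class: each, as drawn, a hetero-Diels-Alder reaction of a diene with a heterodienophile, each with a path that joins its two ends; all of them are computed here along the path that takes the endo approach, and pair butadiene or a 1-substituted open-chain diene with an aliphatic aldehyde. A barrier counts from the separated molecules; all energies are electronic, at ωB97M-V/def2-TZVP//B3LYP-D3(BJ)/def2-SVP in the gas phase. The card's median barrier is 26.2 kcal/mol, and eight of ten of its barriers lie between 22.6 kcal/mol and 29.4 kcal/mol. The card's test on itself: each member is left out in turn and given the median of the others; the mean absolute error is 2.4 kcal/mol, and 55% of the estimates lie within two kcal/mol. For this reaction the estimate, the median of the other members, is 26.1 kcal/mol. Computed for this reaction itself, the barrier is 27.6 kcal/mol. Against the card's middle eight tenths this barrier lies inside the span. The estimate missed by 1.5 kcal/mol, too low; that is smaller than the card's mean error of 2.4 kcal/mol. At the saddle point, for C4-C8 eight of ten of the card's reactions have 1.99 Å to 2.15 Å, the card estimates 2.06 Å, and the calculation gives 2.12 Å; for C7-O5 eight of ten of the card's reactions have 1.87 Å to 2.05 Å, the card estimates 1.98 Å, and the calculation gives 1.92 Å. By how far its bonds have changed, this is a central transition state.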